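`C[CH:1]=[N+:5]=[N-:3].COC[CH:8]=[S:6]`

For the step drawn below, how far along its path does the saddle point lie, and where does that place the step among others of its class?

The ring in which the bonds change has five atoms at the saddle point, C1, N5, N3, C8 and S6, and these atoms come from two molecules: `C[CH:1]=[N+:5]=[N-:3].COC[CH:8]=[S:6]>>COC[C@H:8]1[N:3]=[N:5][C@H:1](C)[S:6]1`.

As drawn, from left to right, this step is a 1,3-dipolar cycloaddition of a diazo compound to a thiocarbonyl group.

One reactant, `C[CH:1]=[N+:5]=[N-:3]`, is diazoethane. It offers a chain of three atoms: C1 is a carbon bearing one hydrogen and a methyl group, N5 is the central nitrogen with the formal positive charge, and N3 is the terminal nitrogen with the formal negative charge. The other reactant, `COC[CH:8]=[S:6]`, is a thioaldehyde. Its carbon C8 carries a double bond to S6, one hydrogen and a methoxymethyl group. The methylene carbon of that group is joined directly to C8, and it carries the ether oxygen, which ends in a methyl group. S6, N3 and N5 bear no substituent.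

Each end of the diazo chain meets one end of the thiocarbonyl group. Two bonds form: C1-S6 is a new bond between the substituted carbon of the diazo compound and sulfur, and N3-C8 is a new bond between the terminal nitrogen and the thiocarbonyl carbon. C1-N5 drops to a single bond. S6-C8 drops to a single bond. N5-N3 is drawn as a double bond on both sides of the arrow. Nothing leaves: the product holds every atom of both reactants.

The product, `COC[C@H:8]1[N:3]=[N:5][C@H:1](C)[S:6]1`, is a single molecule with a five-membered ring that runs from C8 through N3, N5, C1 and S6 back to C8. S6 is bonded to both ring carbons, and the two nitrogens stand side by side between those carbons. C1 carries the methyl group and one hydrogen, and C8 carries the methoxymethyl group and one hydrogen. Both carbons are drawn as stereocentres with a defined configuration. The drawn product carries no formal charge.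

Energies are electronic, at B3LYP-D3(BJ)/def2-SVP in the gas phase, counted from the complex of the two partners; how far a bond has come means the share made of its change in Wiberg bond order between the path's two ends.

This step's barrier is 2.5 kcal/mol and its reaction energy -28.5 kcal/mol.

The saddle point in numbers: C1-S6 2.52 Å (bond order 0.29) and N3-C8 2.29 Å (bond order 0.28).

There the two forming bonds have come 25% of their way on the mean; in its class, 49 steps computed alike, the median is 31% and eight of ten lie between 27% and 37%: this step lies under the lower end of that span.

Cut in two at their median reaction energy, -23.1 kcal/mol, these steps part so: the more downhill half has its saddle points at a median of 28%, the other half at 36%: in this class the bonds have come less far at the saddle points of the more downhill steps; this step is of the more downhill half.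

Three classes, computed alike and ordered by their median reaction energies, each with that median and, behind it, the median of how far the bonds have come at its saddle points: 342 steps of the kind an intramolecular Diels-Alder reaction: -36.4 kcal/mol, 35%; this step's own class, 49 steps: -23.1 kcal/mol, 31%; 73 steps of the kind a selenoxide syn elimination: -6.7 kcal/mol, 46%.

Eight of ten or more of the steps of this step's class keep within 6 points of its median; allow for as much on a next step of the class; less far the more downhill that next step is. For steps of this kind the more reliable ωB97M-V/def2-TZVP puts the reaction energy about 8 kcal/mol lower than B3LYP-D3(BJ)/def2-SVP does, which would make it about -36 kcal/mol for this step. At ωB97M-V/def2-TZVP the median reaction energy for this step's class would be about -31 kcal/mol in place of -23.1 kcal/mol.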